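`C[Si](C)(C)[N:3]=[N+:1]=[N-:8].C/[CH:4]=[CH:2]\[N+](=O)[O-]`

Let me read the drawings before anything else. The azide carries a trimethylsilyl group on N3, and the alkene carries a nitro group on C2 and a methyl group on C4. As drawn, the reaction is `C[Si](C)(C)[N:3]=[N+:1]=[N-:8].C/[CH:4]=[CH:2]\[N+](=O)[O-]>>C[Si](C)(C)[N:3]1[N:1]=[N:8][C@H:2]([N+](=O)[O-])[C@@H:4]1C`. Now the second drawing: `O=S(=O)(c1ccccc1)[N:3]=[N+:1]=[N-:8].C/[CH:4]=[CH:2]\[N+](=O)[O-]>>C[C@@H:4]1[N:3](S(=O)(=O)c2ccccc2)[N:1]=[N:8][C@@H:2]1[N+](=O)[O-]`. The alkene is the same. The azide now has a phenylsulfonyl group on N3. That is the one change, and I fix where it sits: directly on N3, an atom that gains a bond. N3-C4 forms and N8-C2 forms. Both bonds belong to one ring of five atoms in the product: N3, N1, N8, C2 and C4.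

What would one expect from the structures alone? The forecaster reasoned that the nitro group would make the alkene strongly electron-poor. It reasoned that the azide would have to act as the electron-rich partner. The forecaster argued that the barrier would depend mostly on the electron density of the azide. It expected the phenylsulfonyl group to pull density out of the azide and make N3 a poor nucleophile. It expected the trimethylsilyl group to do the opposite and donate through its bond to N3. The forecaster concluded that the trimethylsilyl member would have the lower barrier; it guessed a size for the gap too.

Energies now. The setting, unless another is named: electronic energy, ωB97M-V/def2-TZVP//B3LYP-D3(BJ)/def2-SVP, the gas phase, with a barrier measured from the separated molecules. The blind forecast that the trimethylsilyl member would have the lower barrier does not hold: the barrier in electronic energy above the separated molecules at ωB97M-V/def2-TZVP//B3LYP-D3(BJ)/def2-SVP in the gas phase for the phenylsulfonyl member, 18.5 kcal/mol, is lower than that for the trimethylsilyl member, 19.9 kcal/mol. As for the size, the blind forecast of 3.0 kcal/mol for the gap by which the trimethylsilyl member would lie below the other, both barriers taken in electronic energy above the separated molecules at ωB97M-V/def2-TZVP//B3LYP-D3(BJ)/def2-SVP in the gas phase, came out 4.4 kcal/mol too large.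

I stay with the swap of one group for the other. In the calculation, the barrier in electronic energy above the separated molecules at ωB97M-V/def2-TZVP//B3LYP-D3(BJ)/def2-SVP in the gas phase of the phenylsulfonyl member lies 1.4 kcal/mol below that of the trimethylsilyl member. One more pair of barriers belongs beside it. The barrier in electronic energy above the separated molecules at B3LYP-D3(BJ)/def2-SVP in the gas phase for the phenylsulfonyl member, 11.7 kcal/mol, is lower than that for the trimethylsilyl member, 14.6 kcal/mol. Where does each step end? The reaction energy in electronic energy between the separate, relaxed molecules of the two sides at ωB97M-V/def2-TZVP//B3LYP-D3(BJ)/def2-SVP in the gas phase for the trimethylsilyl member, -24.0 kcal/mol, is higher than that for the phenylsulfonyl member, -27.1 kcal/mol.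

Now I go to the saddle point of each member and take it bond by bond. The bond orders are of Wiberg's kind, in the IAO basis and the charges are IAO charges, at B3LYP-D3(BJ)/def2-SVP. For the position on the path, the transition state is early in both members. The changed group stands on N3. The bond to ask about next is N3-C4, and its partner is N8-C2. For the phenylsulfonyl member, N3-C4 and N8-C2 are about equally far along at the transition state of the phenylsulfonyl member. How evenly do the two forming bonds change in each member? Side by side, the synchronicity at the transition state of the trimethylsilyl member, 0.88, is smaller than that at the transition state of the phenylsulfonyl member, 0.97. Then the mean progress and three of the reacting atoms. The two members are about the same in the mean share of their change in bond order that the two forming bonds have made, the charge on N3, the charge on C4 and the charge on C2, all at the transition state. One atom remains: N8, the terminal azide nitrogen. I look at it in both members. The charge on N8 at the transition state of the trimethylsilyl member, -0.16 e, is more negative than that at the transition state of the phenylsulfonyl member, -0.11 e. Which way does the barrier go with the charge on N8 in this pair?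

In this pair the lower barrier in electronic energy above the separated molecules at ωB97M-V/def2-TZVP//B3LYP-D3(BJ)/def2-SVP in the gas phase goes with the less negative charge on N8 at the transition state.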